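How far along its path does the saddle point lie when this ring gives off dihydrogen, and how does that compare with other steps of its class?

Let us begin at the reactant end of the path, before any bond has started to change, and read the step as drawn: `FC(F)[C@@H:11]1[CH:8]=[CH:6][CH2:5][CH:9]=[CH:10]1>>FC(F)[c:11]1[cH:8][cH:6][cH:5][cH:9][cH:10]1.[H][H]`. As drawn, from left to right, this step is a loss of dihydrogen from a cyclohexa-1,4-diene to an arene.

At this end of the path there is one molecule, the diene `FC(F)[CH:11]1[CH:8]=[CH:6][CH2:5][CH:9]=[CH:10]1`. Its ring has six carbon atoms, and two of its ring bonds are drawn double: C8-C6 and C9-C10. Between those two double bonds stand C11 and C5, the carbons that give up hydrogen in this step. Each way round the ring from C11 to C5 goes through two other carbons: C8 and C6 on one side, C10 and C9 on the other.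

Now look at what sits on those two atoms. C11 carries H11 and a difluoromethyl group, whose carbon holds two fluorine atoms and one hydrogen. C5 is a methylene carbon: it carries H5 and one other hydrogen, and nothing else. The four neighbouring ring carbons, C8, C10, C6 and C9, each carry one hydrogen. The difluoromethyl group therefore stands directly on C11, and C5 has hydrogen alone.

Next, take the bonds one at a time. Two bonds break: H11-C11 and C5-H5. One bond forms: H11-H5. The two departing hydrogens, H11 and H5, start on different carbons and end bonded to one another, as the product dihydrogen `[H][H]`. The ring changes in the same step. The four ring bonds that touch C11 and C5, namely C11-C8, C11-C10, C6-C5 and C5-C9, are drawn single in the diene and gain double-bond character. C8-C6 and C9-C10 are drawn double in the diene and become bonds of the arene ring. The other product is the arene `FC(F)[c:11]1[cH:8][cH:6][cH:5][cH:9][cH:10]1`, with the difluoromethyl group still on C11 and one hydrogen on each of the other five ring carbons.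

A bond's progress is the share made of its change in Wiberg bond order from end to end of the path; the energies, electronic, in the gas phase, at B3LYP-D3(BJ)/def2-SVP, count from the minimum at the reactant end of the path. The barrier comes to 47.9 kcal/mol, the reaction energy to -2.1 kcal/mol. The saddle point in numbers: H11-H5 1.03 Å (bond order 0.43), H11-C11 1.50 Å (bond order 0.45) and C5-H5 1.50 Å (bond order 0.46). 48%: so far, on the mean, the three forming and breaking bonds have come at the saddle point; over 45 steps of the class, computed alike, the median is 47%, and the middle eight tenths run from 46% to 48%: this step lies at the upper edge of that span, within a point of its end. These steps split at their median reaction energy, -3.4 kcal/mol: the more downhill half has its saddle points at a median of 46%, the other half at 48%: in this class the bonds have come less far at the saddle points of the more downhill steps; this step is of the less downhill half. Over 87 classes computed alike the classes' saddle points lie at a median of 27% in the most downhill third of the classes, by their median reaction energies (-107.9 kcal/mol to -31.5 kcal/mol), of 39% in the middle third and of 51% in the third at the uphill end (-9.5 kcal/mol to +39.7 kcal/mol); this step's class, at -3.4 kcal/mol, stands in the last third; for related steps textbooks know this direction, the more downhill the earlier the saddle point, as the Hammond postulate. In this step's class the bonds have come within one point of the class's median in eight of ten or more of the steps: so much to allow for on a next step of the class; less far the more downhill that next step is. This step's reaction energy is better taken from ωB97M-V/def2-TZVP, which on the same geometries gives +2.1 kcal/mol. In electronic energy the step is therefore uphill, not downhill. At ωB97M-V/def2-TZVP the median reaction energy for this step's class would be about 0 kcal/mol in place of -3.4 kcal/mol.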